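Let us put both partners on the board and look at what sits on each reacting atom. We write the hydrogen member as `[CH:4]#[N+:3][S-:5].CC[CH:6]=[C:2](C)C>>CC[C@H:6]1[CH:4]=[N:3][S:5][C:2]1(C)C`. The left-hand molecule is a chain of three atoms, C4, N3 and S5, with a formal plus on N3 and a formal minus on S5. C4 carries a hydrogen and nothing else. In the alkene, C2 carries two methyl groups, and C6 carries an ethyl group and a hydrogen. Two bonds form, C4-C6 and S5-C2. C6-C2 drops to a single bond, and C4-N3 is drawn triple on the left and double on the right. The product `CC[C@H]1C=NSC1(C)C` holds a five-membered ring.

Now the one change: `N#CC[C:4]#[N+:3][S-:5]` takes the place of `[CH:4]#[N+:3][S-:5]`, and the alkene stays as it is. A cyanomethyl group replaces the hydrogen on C4, directly on an atom that gains a bond. S5, the other bond-forming end of the chain, lies two bonds away from C4.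

What does this do to the barrier? How far has C4-C6, the bond at the changed atom, come at each transition state? And S5-C2, at the other end? What charge does C4 carry in each member?

We need a convention for the energies: unless something else is named, an energy here is an electronic energy at ωB97M-V/def2-TZVP on geometries from B3LYP-D3(BJ)/def2-SVP in the gas phase, and a barrier is counted from the separated molecules. In the calculation, going from the hydrogen member to the cyanomethyl member lowers the barrier in electronic energy above the separated molecules at ωB97M-V/def2-TZVP//B3LYP-D3(BJ)/def2-SVP in the gas phase by 2.9 kcal/mol, from 11.8 kcal/mol to 8.9 kcal/mol.

Let us set the two transition states side by side, and fix our terms for that: by bond order is meant the Wiberg bond order in the IAO basis, by charge the IAO charge, at B3LYP-D3(BJ)/def2-SVP. On their position along the path, the transition state is early in both members. We take C4-C6, then S5-C2, then the two alkene carbons. Here the computed structures give one answer for all four: the two members are about the same in the share of its change in bond order that C4-C6 has made, the share of its change in bond order that S5-C2 has made, the charge on C6 and the charge on C2, all at the transition state.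

That leaves the atom carrying the group. At C4, the charge on C4 at the transition state of the hydrogen member, -0.05 e, is more negative than that at the transition state of the cyanomethyl member, 0.10 e. Moving along the chain to S5, the hydrogen member shows a charge of -0.04 e on S5 at the transition state of the hydrogen member, and the cyanomethyl member shows a charge of -0.02 e on S5 at the transition state of the cyanomethyl member.

Where does each step end? Both close the ring, and for the two products the calculation finds that the reaction energy in electronic energy between the separate, relaxed molecules of the two sides at ωB97M-V/def2-TZVP//B3LYP-D3(BJ)/def2-SVP in the gas phase for the hydrogen member, -52.3 kcal/mol, is higher than that for the cyanomethyl member, -58.5 kcal/mol.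

Back to the two barriers for a final look, on the method that supplied the geometries: the barrier in electronic energy above the separated molecules at B3LYP-D3(BJ)/def2-SVP in the gas phase for the cyanomethyl member, 3.6 kcal/mol, is lower than that for the hydrogen member, 6.7 kcal/mol.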